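Which bonds change in `C/[N:1]=[C:5](\c1ccccn1)[O:9][c:6]1ccccc1>>C[N:1]([C:5](c1ccccn1)=[O:9])[c:6]1ccccc1`, and what is attached to each reacting atom?

The bond to make is C6-N1, and the bond to break is C6-O9. The step drawn here, read from left to right, is a Chapman rearrangement.

The molecule on the left is an imidate. Its central carbon, C5, has three partners: N1 through a double bond, O9 through a single bond, and a pyridine ring through the ring carbon next to the ring nitrogen. That ring nitrogen has no bond to any of the reacting atoms. N1 carries a methyl group and has C5 as its other partner. O9 links C5 to C6, and C6 is the ring carbon of an unsubstituted phenyl group that bears the oxygen. Along the chain C6, O9, C5, N1, the two atoms that join stand at the ends, with O9 and C5 between them.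

In the step, C6 of the phenyl group passes from O9 to N1. C5-N1 drops to a single bond, and O9-C5 rises to a double bond.

The molecule on the right is an amide. N1 has three carbon partners: the methyl carbon, C6 and C5. C5 is the carbonyl carbon of the amide, with O9 as its oxygen, and O9 has no other partner. Both molecules are neutral as drawn, with no formal charge on any atom.

All barriers rest on electronic energies from B3LYP-D3(BJ)/def2-SVP; the geometries are those optimised in the gas phase, and a solvent model enters by single-point energies on them; every barrier is taken from the reactant at its lowest located minimum. This step's barrier is 39.1 kcal/mol in the gas phase and 37.7 kcal/mol in a conductor-like polarizable continuum model of acetonitrile: the change of medium shifts the barrier by -1.4 kcal/mol. Taking the 151 counted steps of the class together, a median shift of -2.1 kcal/mol is found, and a span of -3.5 kcal/mol to -1.1 kcal/mol for eight of ten; this step is one of the counted; it lies within that span. As for a further step of this class, the barrier in the gas phase less 2.1 kcal/mol serves as the estimate of the one in the conductor-like model of acetonitrile; that estimate has a margin of 1.4 kcal/mol (so far does the span reach from its median); the margin tells how well the one medium's barrier can stand in for the other's, nothing on the continuum model's accuracy; with 1.4 kcal/mol of margin on 2.1 kcal/mol, eight cases of ten share the sign of the shift, while its size runs from -3.5 kcal/mol to -1.1 kcal/mol. With this step's own numbers the rule reads 39.1 kcal/mol less 2.1 kcal/mol, or 37.0 kcal/mol, beside 37.7 kcal/mol computed in the conductor-like model of acetonitrile; the gap, 0.7 kcal/mol, lies inside the margin; with nothing taken off the gap would be 1.4 kcal/mol.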